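Four bonds have to change in `N#C[C@H:4]1[C:5](=O)[CH:1]=[C:9]1c1ccco1>>N#C/[CH:4]=[C:9](/c1ccco1)[CH:1]=[C:5]=O`: C5-C4, C5-C1, C9-C4 and C1-C9. As drawn, from left to right, this step is an electrocyclic ring opening of a cyclobutenone to a vinylketene.

The reactant is built on a four-membered carbon ring; read around it, the atoms run C4, C5, C1, C9 and back to C4. C5 is the ring carbonyl carbon, bonded to C4 and C1 and carrying the carbonyl oxygen. C1 bears one hydrogen and is double-bonded to C9. C9 is singly bonded to C4 and carries a furan ring, attached through the furan carbon next to the furan oxygen. C4 bears one hydrogen and the cyano group, and it is the one stereocentre of the molecule as drawn.

C5-C4 breaks, and of the four bonds this is the one that goes altogether. No pair of atoms that stood apart in the reactant is joined in the product. C5-C1 rises to a double bond. C9-C4 rises to a double bond. C1-C9 drops to a single bond. The bonds of the furan ring and of the cyano group are drawn the same on both sides, and so is the carbon-oxygen double bond at C5. No hydrogen moves from one carbon to another, and every atom of the reactant is found in the product: one molecule goes in, and one comes out.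

The product is an open chain. Its new end is the ketene unit: C5 bears the oxygen and C1 through double bonds, and nothing else. Its new alkene carries the hydrogen and the cyano group at C4, which is no longer a stereocentre, and the furan ring at C9, drawn on the opposite side from the cyano group.

Counted from the minimum at the reactant end of the path; in this class one molecule passes through the saddle point; all at B3LYP-D3(BJ)/def2-SVP, geometries and harmonic frequencies too, as an ideal gas at 298.15 K and 1 atm. Added here are the changes in zero-point energy and thermal enthalpy and the entropy term, which is minus the temperature times the change in entropy. 20.7 kcal/mol in electronic energy, 19.3 kcal/mol in free energy: a correction of -1.4 kcal/mol. 96 reactions counted for the class: a median correction of -1.4 kcal/mol, four in five between -2.0 kcal/mol and -1.0 kcal/mol; here it lies inside that range. Among these reactions a correction of -1.4 kcal/mol brought the electronic barrier to the one in free energy, within a margin of 0.6 kcal/mol, in at least four cases in five. For this reaction the median correction gives 19.3 kcal/mol, the computed barrier 19.3 kcal/mol: a gap of 0.0 kcal/mol, inside the margin.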